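`C[S@:2](=[O:7])[CH2:1][CH2:9]c1ccc(Br)cc1`

The bonds to settle are H9-O7, H9-C9 and C1-S2, in the reaction `C[S@:2](=[O:7])[CH2:1][CH2:9]c1ccc(Br)cc1>>C[S:2][OH:7].Brc1ccc([CH:9]=[CH2:1])cc1`.

The step drawn here, read from left to right, is a sulfoxide syn elimination.

What enters the step? One molecule, `C[S@:2](=[O:7])[CH2:1][CH2:9]c1ccc(Br)cc1`, a sulfoxide drawn with a defined stereocentre at S2. A methyl group sits on S2. A two-carbon chain joins S2 to the aromatic ring: C1 is the methylene carbon bonded to S2, and C9 is the carbon that carries H9 and the para-bromophenyl ring.

Which bonds are gone on the product side? H9-C9 breaks, which takes H9 from the carbon next to the ring. C1-S2 breaks as well, which parts the sulfur from the chain.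

Which bonds are new? H9-O7 forms, and H9 stands on the oxygen of the sulfoxide. C9-C1 rises to a double bond. The link between sulfur and O7 is drawn double on the left and single on the right.

What comes out? Two molecules. One is `C[S:2][OH:7]`, methanesulfenic acid, with a chain of S2, O7 and H9 behind the methyl group, and its sulfur is drawn with no stereocentre. The other is `[CH2:1]=[CH:9]c1ccc(Br)cc1`, para-bromostyrene, in which C9 and C1 form the vinyl group on the ring.

A single level serves throughout, B3LYP-D3(BJ)/def2-SVP in the gas phase, for geometries and harmonic frequencies too; throughout this class one molecule becomes two; the two reaction energies told here are taken between the separate, relaxed molecules of the two sides, as the product side's energy less the reactant side's.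

The electronic reaction energy of this step, 10.9 kcal/mol, becomes 8.1 kcal/mol with zero-point energy: the correction amounts to -2.8 kcal/mol.

Zero-point energy is what vibrations hold even at absolute zero; where one molecule splits, some of its vibrations turn into translation and rotation of the two parts, which takes from the product side's zero-point energy.

Over all 8,144 computed steps in which one molecule becomes two, whatever their class, none larger than 24 non-hydrogen atoms, -3.8 kcal/mol is the median correction, and from -5.0 kcal/mol to -2.4 kcal/mol lie four in five; without a class to go by, the estimate is the electronic reaction energy less 3.8 kcal/mol, give or take 1.4 kcal/mol.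

In this class by itself 93 steps are counted: a median correction of -2.9 kcal/mol, with four in five from -3.2 kcal/mol to -2.5 kcal/mol; the step told here stands inside that range.

On a further step of the class the estimate of the reaction energy with zero-point energy is its electronic reaction energy less 2.9 kcal/mol, give or take 0.4 kcal/mol, as far as that range reaches from the median; it is the correction's spread that the margin measures: how accurate the reaction energy is at this level is another matter.

This step by the coarser rule: 7.1 kcal/mol, against 8.1 kcal/mol from the calculation, a gap of 1.0 kcal/mol, inside that rule's margin of 1.4 kcal/mol.

By the class's median, 10.9 kcal/mol less 2.9 kcal/mol, the estimate for this step is 8.0 kcal/mol: a gap of 0.1 kcal/mol to the computed 8.1 kcal/mol, inside the class's margin of 0.4 kcal/mol; here the class's rule comes nearer. Oxidised sulfur needs a larger basis than def2-SVP. B3LYP-D3(BJ)/def2-SVP puts this step's electronic reaction energy too low: on the same geometries ωB97M-V/def2-TZVP gives +18.2 kcal/mol.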